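`O=c1o[cH:5][cH:9][cH:2][cH:4]1.C1CC1[CH:1]=[CH2:3]>>O=C1O[C@@H:5]2[CH:9]=[CH:2][C@H:4]1[C@@H:1](C1CC1)[CH2:3]2`

`O=c1o[cH:5][cH:9][cH:2][cH:4]1.N#Cc1cccc([CH:1]=[CH2:3])c1>>N#Cc1cccc([C@H:1]2[C@@H:4]3C(=O)O[C@@H:5]([CH:9]=[CH:2]3)[CH2:3]2)c1`

Each of the two reactions drawn here, read from left to right, is a Diels-Alder reaction of a 2-pyrone with an alkene.

The cyclopropyl member and the 3-cyanophenyl member start from the same pyrone, a carbon ring closed by an oxygen atom, with a carbonyl group on the ring carbon beside that oxygen. The remaining ring carbons, C4, C2, C9 and C5, make up the diene. C4 stands next to the carbonyl carbon, C5 next to the ring oxygen, and the double bonds as drawn are C4-C2 and C9-C5. The partner in each reaction is an alkene with a single substituent: C1 carries the substituent, and C3 is a methylene end. In both reactions two bonds form, C4-C1 and C5-C3, and no bond breaks. In the drawn products, C4-C2, C9-C5 and C1-C3 are single bonds and C2-C9 is a double bond.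

The one group that is changed stands on C1, an atom that gains a bond. The cyclopropyl member has a cyclopropyl ring there. The 3-cyanophenyl member has a phenyl ring at that position, bearing a cyano group meta to the point of attachment. Each product is a bridged bicyclic lactone. Its bridgeheads, C4 and C5, are linked by three bridges: the ester unit of carbonyl carbon and ring oxygen, the C2-C9 alkene unit, and C1-C3.

For either member a barrier is the height above the separated molecules; the barriers are given at B3LYP-D3(BJ)/def2-SVP, in the gas phase, all of them; the geometries come from B3LYP-D3(BJ)/def2-SVP for both kinds of energy, the harmonic frequencies from the same level; which barrier is the lower is said only for gaps over 1.0 kcal/mol; the free energies are for 298.15 K, each molecule taken as an ideal gas at 1 atm; two freely moving molecules have become one body at the saddle point, which trades translation and rotation for vibration, and the free energy counts this trade where the electronic energy does not.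

The cyclopropyl member comes to a barrier of 16.4 kcal/mol in electronic energy, the 3-cyanophenyl member to one of 13.4 kcal/mol; the 3-cyanophenyl member's is the lower by 3.0 kcal/mol.

The barriers in free energy are 31.0 kcal/mol for the cyclopropyl member and 28.4 kcal/mol for the 3-cyanophenyl member: the 3-cyanophenyl member has the lower barrier, by 2.6 kcal/mol.

The cyclopropyl member's barrier moves by +14.6 kcal/mol from electronic energy to free energy, the 3-cyanophenyl member's by +15.0 kcal/mol; the 3-cyanophenyl member's barrier less the cyclopropyl member's makes a gap of -3.0 kcal/mol before the change and of -2.6 kcal/mol after, a move of 0.4 kcal/mol.

Over 178 counted pairs, made of 125 reactions of this class, a barrier's move has a median size of 15.0 kcal/mol, a gap's move one of 0.4 kcal/mol, and eight of ten gaps move by no more than 0.7 kcal/mol; where the gap is called in electronic energy, in 128 pairs, the order holds in free energy in 116, turns in 1 and is too close to call in 11; the count takes in this pair too.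

When a further pair of the class is taken up, the gap in free energy is estimated as the gap in electronic energy, plus or minus 0.7 kcal/mol in eight cases of ten; the barriers themselves move at least twice as far: 15.0 kcal/mol in the median against 0.4 kcal/mol; these numbers leave aside how near the harmonic treatment comes to the truth.

Worked on this pair: a move of 0.4 kcal/mol, within the allowance of 0.7 kcal/mol; and the order stands: the lower barrier is the 3-cyanophenyl member's in electronic energy and in free energy.

How often such an estimate holds was counted on some computed cases of the class; for further cases it may hold less often.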